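What barrier and what transition state belong to the step `Cl[C:1]([CH:4]=[C:8]=[O:9])=[O:3].C[C:6](c1cccc([N+](=O)[O-])c1)=[O:5]>>C[C@:6]1(c2cccc([N+](=O)[O-])c2)[O:3][C:1](Cl)=[CH:4][C:8](=[O:9])[O:5]1`? The forecaster reasoned that the ketene carbon C8 would be strongly electrophilic because the chloroformyl group on the ketene should withdraw further. The step drawn here, read from left to right, is a [4+2] cycloaddition of an alpha-oxoketene with a carbonyl compound to a 1,3-dioxin-4-one. Partner A is `[O:9]=[C:8]=[CH:4][C:1](=[O:3])Cl`, which bears C1, O3, C4, C8 and O9, and partner B is `C[C:6](=[O:5])c1cccc([N+](=O)[O-])c1`, which bears O5 and C6. Two bonds form, C8-O5 and O3-C6. The product is drawn with a six-membered ring. In the drawing, C1-C4 rises to a double bond, O3-C1 drops to a single bond, C4-C8 drops to a single bond and C6-O5 drops to a single bond.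

The forecaster reasoned that the attack of O5 on C8 would be the leading event. It expected C8-O5 to be well formed at the transition state. The forecaster argued that O3-C6 would stay long because the acyl oxygen O3 should be a weaker nucleophile and the methyl and aryl groups on C6 should stand in its way. The forecaster reasoned that the meta nitro group would dampen O5 toward C8 and that it would make C6 more electrophilic toward O3. It judged that these two effects should roughly offset each other. The forecaster expected the ketone partner and the cost of organising the ring to set the height of the barrier above the complex. The forecaster concluded that the transition state would be central overall, with one bond past the midpoint and the other early.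

Now the calculation, beginning with the geometry. The optimised transition state has C8-O5 measuring 1.75 Å at the transition state. The forecast of 1.75 Å for C8-O5 is exactly the calculated value and counts as a hit. The other new bond stands at O3-C6 measuring 2.24 Å. The forecast of 2.25 Å for O3-C6 is 0.01 Å longer than the calculated value and counts as a hit. For scale, the finished ring has C8-O5 measuring 1.39 Å at the product end of the path and O3-C6 measuring 1.45 Å.

Next comes the energy of the step. Unless something else is named, an energy here is a free energy (harmonic, 1 atm) at ωB97M-V/def2-TZVP on geometries from B3LYP-D3(BJ)/def2-SVP in the gas phase, and a barrier is counted from the complex of the two partners. For the step itself the calculation gives a barrier of 15.3 kcal/mol in free energy (harmonic, 1 atm) above the complex of the two partners at ωB97M-V/def2-TZVP//B3LYP-D3(BJ)/def2-SVP in the gas phase. The blind forecast of 24.0 kcal/mol for the barrier in free energy (harmonic, 1 atm) above the complex of the two partners at ωB97M-V/def2-TZVP//B3LYP-D3(BJ)/def2-SVP in the gas phase lies 8.7 kcal/mol over the calculated value. The step also comes with a reaction energy of -4.7 kcal/mol in free energy (harmonic, 1 atm) between the minima at the two ends of the path at ωB97M-V/def2-TZVP//B3LYP-D3(BJ)/def2-SVP in the gas phase.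

What does reaching the saddle point ask of each partner? On the cost of reshaping them, the electronic distortion energy of partner B at B3LYP-D3(BJ)/def2-SVP in the gas phase, 5.7 kcal/mol, is smaller than that of partner A, 21.8 kcal/mol. Set against this stands an electronic interaction energy of -26.9 kcal/mol between the two distorted partners at the transition state at B3LYP-D3(BJ)/def2-SVP in the gas phase.

How far has the electron density moved at that point? The bond orders are of Wiberg's kind, in the IAO basis and the charges are IAO charges, at B3LYP-D3(BJ)/def2-SVP. Partner B has given up 0.25 e of charge at the transition state, and partner A has taken up 0.25 e of charge at the transition state. At the ketone oxygen, the path leads from O5 with a charge of -0.40 e at the reactant end of the path to O5 with a charge of -0.34 e at the transition state. At the ketone carbon, it leads from C6 with a charge of 0.38 e at the reactant end of the path to C6 with a charge of 0.43 e at the transition state.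

How far have the bonds come? Among the two new bonds, the bond order of O3-C6 at the transition state, 0.13, is smaller than that of C8-O5, 0.46. Within the old framework of partner A, the saddle point has a bond order of 1.27 for C1-C4 at the transition state, a bond order of 1.64 for O3-C1 and a bond order of 1.36 for C4-C8. The ketone carbonyl of partner B stands at a bond order of 1.53 for C6-O5. In terms of progress, C8-O5 has made 47% of its change in bond order, and O3-C6 has made 15% of its change in bond order. The two forming bonds have made 31% of their change in bond order on average. As for the sequence, along the path C8-O5 changes before O3-C6. The path runs in one stage. The blind forecast that the transition state would be central does not hold: this is an early transition state.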